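Begin with the groups on and next to the reacting atoms in this step: `C/[C:4](O)=[C:1](/O)[NH:8][C:5](N)=O>>[H]/[N:8]=[C:1](\O)[C:4](C)(O)[C:5](N)=O`. The steps of its class are taken from two public data sets and computed anew: those in which the same pattern of bonds between the same elements forms, breaks and changes in order.

What do you find on the left? The molecule is an open chain with a carbon-carbon double bond between C4 and C1. C4 bears a methyl group and a hydroxyl group. C1 bears a hydroxyl group of its own and N8, so both ends of the double bond carry oxygen. And N8? It bears one hydrogen and is joined to C5. C5 is a carbonyl carbon, and its third substituent is an amino group. N8 therefore stands between the alkene carbon C1 and the carbonyl carbon C5, and the four reacting atoms make up the chain C4, C1, N8, C5.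

Does anything leave the molecule? No: this is one molecule rearranging. The methyl group, both hydroxyl groups, the amino group, the carbonyl oxygen and the hydrogen on N8 all stay on the atoms that bear them.

Which bonds change? C5-C4 forms. N8-C5 breaks. N8-C1 rises to a double bond, and C1-C4 drops to a single bond. That makes one bond formed, one broken and two changed in order, all in the same step. C5 leaves N8 and arrives at C4, the other end of the double bond. At the saddle point, C4, C1, N8 and C5 form a ring of four atoms.

What is new in the product? C4 now bears four groups: methyl, hydroxyl, C1 and the carbonyl carbon C5. N8, with its one hydrogen, is an imine nitrogen on C1.

Electronic energies in the gas phase, barriers from the minimum at the reactant end of the path; both levels on geometries from B3LYP-D3(BJ)/def2-SVP. At M06-2X/def2-TZVP this step's barrier is 58.1 kcal/mol, at ωB97M-V/def2-TZVP 56.0 kcal/mol: a move by -2.1 kcal/mol. In its class, 196 steps computed alike, the same change comes to -1.6 kcal/mol in the median and to between -2.2 kcal/mol and 0.0 kcal/mol in eight of ten: this step lies inside that span. What to allow for on a next step of this class computed alike: 1.6 kcal/mol around the barrier at M06-2X/def2-TZVP with the class's median added, as in eight of ten or more of these steps. For this step too the sum came within the allowance: 56.5 kcal/mol, 0.5 kcal/mol from its barrier at ωB97M-V/def2-TZVP; taken as it is, the barrier at M06-2X/def2-TZVP misses that at ωB97M-V/def2-TZVP by 2.1 kcal/mol; this step is itself among the 196 steps counted.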